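What does it cost to close this ring? I write the step down as drawn: `c12ncn(c2nc(C(F)(F)F)nc1N(C)C)Cc1cc([c:9]cc1)N(C=O)C[CH:5]=[CH2:6]>>C(F)(F)(c1nc2n(Cc3cc4N(C[C@H:5]([CH2:6])[c:9]4cc3)C=O)cnc2c(N(C)C)n1)F`. The drawing shows an attack of an aryl radical on an allyl group that closes a five-membered ring. Now I read the atoms. C9 is the radical carbon, an aryl ring carbon with no hydrogen drawn on it. Its ring neighbour carries a nitrogen. That nitrogen bears a formyl group and the allyl group. In the allyl group, a methylene joins the nitrogen to C5, and C5 is double-bonded to C6. One bond forms: C5-C9. C6-C5 drops to a single bond. In the product, C6 is a methylene end that carries the radical, and C5 is a ring carbon. The remaining substituent on the aryl ring is a fused ring system, linked through a methylene, with a dimethylamino group and a trifluoromethyl group. It stands on neither reacting atom.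

I have two geometric questions. How close must C9 come to C5 at the saddle? And how much has the double bond stretched there? I begin with the double bond and note C6-C5 of length 1.32 Å in the path's first minimum. The optimised structure shows a C5-C9 length of 2.31 Å at the saddle point, alongside C6-C5 measuring 1.34 Å in the transition state. The closed ring has C5-C9 measuring 1.52 Å at the product end of the path, alongside C6-C5 measuring 1.48 Å at the end of the path.

How high is the barrier, and where does the step finish? OrbMol v2 (a neural network potential) supplied coordinates and energies. One convention now: the scale is gas-phase electronic energy, from the reactant-side minimum. The calculation puts the ring closure at a 2.1 kcal/mol barrier. The step carries a -35.0 kcal/mol reaction energy, from one end of the path to the other. The path began from one starting conformer. The potential aims to copy ωB97M-V with def2-TZVPD.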